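`COC(=O)C[C:1]#[N+:7][S-:3].CS[CH:8]=[CH2:4]`

As drawn, both reactions start from the same nitrile sulfide, `COC(=O)C[C:1]#[N+:7][S-:3]`: a methylene carrying an ester sits on C1, and N7 links C1 to S3. Its partner is an alkene with a bare methylene end, C4, and a carbon C8, and only the group on C8 differs: methylthio in `[CH2:4]=[CH:8]SC`, methoxycarbonyl in `[CH2:4]=[CH:8]C(=O)OC`. C1-C8 forms and S3-C4 forms. The changed group stands directly on C8, an atom that gains a bond.

What should that one change do to the barrier? The forecaster reasoned that S3 would be the nucleophilic end of the dipole and C1 the electrophilic end. It expected the methoxycarbonyl group to draw density from the double bond and make C4 a natural target for S3. It thought the methylthio group would push density onto C4 and leave the polarisation of the alkene mismatched with that of the dipole. The forecaster concluded that the methoxycarbonyl member would have the lower barrier, and it guessed a size for the gap.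

What follows is electronic energy at ωB97M-V/def2-TZVP on geometries from B3LYP-D3(BJ)/def2-SVP in the gas phase wherever nothing else is named, with each barrier counted from the separated molecules. The blind forecast that the methoxycarbonyl member would have the lower barrier holds: the barrier in electronic energy above the separated molecules at ωB97M-V/def2-TZVP//B3LYP-D3(BJ)/def2-SVP in the gas phase for the methylthio member, 9.2 kcal/mol, is higher than that for the methoxycarbonyl member, 0.6 kcal/mol. On the size of the gap, the blind forecast of 4.0 kcal/mol for the gap by which the methoxycarbonyl member would lie below the other, both barriers taken in electronic energy above the separated molecules at ωB97M-V/def2-TZVP//B3LYP-D3(BJ)/def2-SVP in the gas phase, came out 4.6 kcal/mol too small. In the calculation, the barrier in electronic energy above the separated molecules at ωB97M-V/def2-TZVP//B3LYP-D3(BJ)/def2-SVP in the gas phase of the methoxycarbonyl member lies 8.6 kcal/mol below that of the methylthio member.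

The next thing to know is how each transition state is built. Charges are IAO charges and bond orders are Wiberg bond orders in the IAO basis, at B3LYP-D3(BJ)/def2-SVP. How far have the two forming bonds come? The mean share of their change in bond order that the two forming bonds have made at the transition state of the methylthio member, 28%, and that at the transition state of the methoxycarbonyl member, 29%, are about the same, and the transition state is early in both members. Do S3-C4 and C1-C8 differ within the methylthio member? S3-C4 and C1-C8 are about equally far along at the transition state of the methylthio member. How evenly do the bonds change in each member? The synchronicity at the transition state of the methylthio member, 0.98, is larger than that at the transition state of the methoxycarbonyl member, 0.87.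

What charge sits on the carbon that bears the changed group? The charge on C8 at the transition state of the methoxycarbonyl member, -0.23 e, is more positive than that at the transition state of the methylthio member, -0.28 e. And at the methylene end, C4? The charge on C4 at the transition state of the methylthio member, -0.28 e, is more negative than that at the transition state of the methoxycarbonyl member, -0.25 e.

Where does each step end, once the ring is closed? The reaction energy in electronic energy between the separate, relaxed molecules of the two sides at ωB97M-V/def2-TZVP//B3LYP-D3(BJ)/def2-SVP in the gas phase for the methylthio member, -54.7 kcal/mol, and that for the methoxycarbonyl member, -54.3 kcal/mol, are about the same. What does the geometry's own level say of the two barriers? The barrier in electronic energy above the separated molecules at B3LYP-D3(BJ)/def2-SVP in the gas phase for the methylthio member, 3.4 kcal/mol, is higher than that for the methoxycarbonyl member, -4.6 kcal/mol.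

What, then, of S3, the atom that bonds to C4? The charge on S3 at the transition state of the methoxycarbonyl member, 0.06 e, is more positive than that at the transition state of the methylthio member, 0.02 e. Does the charge on S3 at the transition state go along with the barrier in this pair?

In this pair the lower barrier in electronic energy above the separated molecules at ωB97M-V/def2-TZVP//B3LYP-D3(BJ)/def2-SVP in the gas phase goes with the more positive charge on S3 at the transition state.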